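Student: How close can one come to the transition state of this fragmentation by looking at the structures alone, and what does the calculation give?

Let us begin with what the forecaster could see, and what not. It had the drawn reactant `C[N:8]([N:3](N)[CH:5](C)[NH2:2])[CH3:6]`, the three drawn products, and the list of the bonds that change. It saw no energy, no length and no bond order. From the drawing anyone can follow the event. The atoms H2, N2, C5, N3, N8 and C6 lie one after another in the reactant. H2 leaves the amino nitrogen N2, so N2-H2 breaks. It ends up on the methyl carbon C6, so C6-H2 forms and methane `[CH4:6]` is set free. C5-N3 breaks and C6-N8 breaks. What remains is the imine `[H]/[N:2]=[CH:5]/C`, in which C5-N2 rises to a double bond, and the fragment `C/[N:8]=[N:3]/N`, in which N3-N8 rises to a double bond.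

Now the reasoning toward the guesses. The forecaster pictured a single ring-shaped transfer through these six atoms. It reasoned that a saturated methyl carbon should be a poor place to deliver a hydrogen. It also reasoned that the bond from the methyl group to its nitrogen would have to stretch considerably before that nitrogen could gain double-bond character. The forecaster thought that the lone pairs on N2 and N3 would help somewhat, but it still expected a high barrier. For the geometry, it expected C5-N3 to be stretched beyond a normal single bond yet not severed. It expected H2 to sit roughly midway between N2 and C6, and it guessed the length of the new bond to carbon on that picture. With the breaking bonds extended and the new double bonds only partly there, the forecaster judged that the transition state should lie centrally between the two ends.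

Then the calculation, one thing after the other. In the optimised saddle point the reacting atoms form a ring of six atoms, and the path runs in one stage. Take the bond between the imine carbon and the nitrogen chain. The reactant has C5-N3 measuring 1.48 Å at the reactant end of the path, and the saddle point has C5-N3 measuring 2.05 Å at the transition state. On this distance, the forecast of 2.00 Å for C5-N3 came out 0.05 Å too short, which counts as a hit.

Next comes the hydrogen. It starts with N2-H2 measuring 1.02 Å at the reactant end of the path. The saddle point shows N2-H2 measuring 1.11 Å at the transition state and C6-H2 measuring 1.67 Å. The forecast of 1.40 Å for C6-H2 came out 0.27 Å too short.

The methyl group itself is the remaining question of geometry. Its bond to nitrogen begins as C6-N8 measuring 1.45 Å at the reactant end of the path and is found as C6-N8 measuring 2.27 Å at the transition state.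

How far has each bond come? A word on terms: by bond order is meant the Wiberg bond order in the IAO basis, by charge the IAO charge, at B3LYP-D3(BJ)/def2-SVP. Among the heavy-atom bonds, C6-N8 has made 66% of its change in bond order at the transition state, and C5-N3 has made 57% of its change in bond order. For the hydrogen, N2-H2 has made 26% of its change in bond order, and C6-H2 has made 22% of its change in bond order. Over the whole set, the four forming and breaking bonds have made 43% of their change in bond order on average. As to where the saddle point stands on the path, the blind forecast that the transition state would be central holds: the transition state is central.

Last the energy. A convention is needed here: what follows is electronic energy at ωB97M-V/def2-TZVP on geometries from B3LYP-D3(BJ)/def2-SVP in the gas phase wherever nothing else is named, with each barrier counted from the minimum at the reactant end of the path. The climb comes out as a barrier of 84.5 kcal/mol in electronic energy above the minimum at the reactant end of the path at ωB97M-V/def2-TZVP//B3LYP-D3(BJ)/def2-SVP in the gas phase. For this height, the blind forecast of 60.0 kcal/mol for the barrier in electronic energy above the minimum at the reactant end of the path at ωB97M-V/def2-TZVP//B3LYP-D3(BJ)/def2-SVP in the gas phase came out 24.5 kcal/mol too low.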